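`FC(F)(F)[C:8]([CH+][C:1](Cl)=[CH2:9])=[CH2:3]`

The bonds that have to change run between the labelled atoms C9, C3, C1 and C8 of the reaction as drawn: `FC(F)(F)[C:8]([CH+][C:1](Cl)=[CH2:9])=[CH2:3]>>FC(F)(F)[C:8]1=C[C+:1](Cl)[CH2:9][CH2:3]1`. As drawn, from left to right, this step is a 4 pi electrocyclic ring closure of a pentadienyl cation. The reactant, `FC(F)(F)[C:8]([CH+][C:1](Cl)=[CH2:9])=[CH2:3]`, is an open chain of five carbon atoms with a single positive charge. The chain runs from the methylene end C3 through C8, an unlabelled carbon and C1, to the methylene end C9. The formal charge stands on the unlabelled carbon at the middle of the chain, which bears one hydrogen and is bonded to C8 and to C1. To either side of it lies a double bond: C8-C3 on one side, C9-C1 on the other. C8 bears the trifluoromethyl group and C1 bears a chlorine atom. C3 and C9 each bear two hydrogens and no substituent, and these two unsubstituted ends are the atoms that have to meet. The one bond that forms is C9-C3. C9-C1 drops to a single bond, and C8-C3 drops to a single bond. The carbon-fluorine bonds and the carbon-chlorine bond stand outside the change as drawn. The product, `FC(F)(F)[C:8]1=C[C+:1](Cl)[CH2:9][CH2:3]1`, is an isomer of the reactant with the same single positive charge. It holds a new five-membered ring, closed by C9-C3, in which C1 now bears the formal charge beside its chlorine atom, and a ring double bond joins C8, with its trifluoromethyl group, to the unlabelled carbon. On geometries from B3LYP-D3(BJ)/def2-SVP throughout: electronic energies in the gas phase, with barriers from the reactant at its lowest located minimum. -1.9 kcal/mol: by so much this step's barrier moves from B3LYP-D3(BJ)/def2-SVP, 8.5 kcal/mol, to ωB97M-V/def2-TZVP, 6.6 kcal/mol. That move has a median of -2.1 kcal/mol in its class (87 steps computed alike) and runs from -4.3 kcal/mol to -0.3 kcal/mol in eight of ten: this step lies inside that span. A next step of this class computed alike: its barrier at B3LYP-D3(BJ)/def2-SVP plus the class's median, give or take 2.2 kcal/mol, is what to expect at ωB97M-V/def2-TZVP: it held in eight of ten or more of these steps. This step's own sum, 6.4 kcal/mol, misses its barrier at ωB97M-V/def2-TZVP by 0.2 kcal/mol: within the allowance; without the median added the miss is 1.9 kcal/mol; this step is itself among the 87 steps counted.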